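A: In `COC(=O)[C:9]1=[C:1](C(F)F)[O:4][C:6](=[O:8])[C:2]1=[O:7]>>COC(=O)[C:9]([C:1](C(F)F)=[O:4])=[C:2]=[O:7].[C-:6]#[O+:8]` two bonds have to be broken: O4-C6 breaks and C6-C2 breaks. None has to be made between atoms that start out apart.

B: What does that do to the ring?

A: The reactant `COC(=O)[C:9]1=[C:1](C(F)F)[O:4][C:6](=[O:8])[C:2]1=[O:7]` is a five-membered ring of one oxygen and four carbons. Cutting both bonds takes C6 out of the ring with its oxygen O8 and leaves an open chain.

B: What becomes of that carbon?

A: C6 keeps only O8. It leaves as carbon monoxide, `[C-:6]#[O+:8]`, and C6-O8 rises to a triple bond.

B: That leaves O4 and C2 each one bond short. Where does O4 find its second bond?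

A: At C1: O4-C1 rises to a double bond. C1 cannot carry five bonds, and C9-C1 drops to a single bond.

B: Now C9 is a bond short as well, and it stands right beside C2.

A: Those two settle each other's count: C2-C9 rises to a double bond. C2 holds O7 by a double bond as drawn, and the remaining fragment `COC(=O)C(=C=O)C(=O)C(F)F` is a ketene.

B: And the two substituents?

A: The ester group stays on C9, and the difluoromethyl group stays on C1, which is now a ketone carbon. None of their bonds stands among those that change.

B: Is all of this a single step?

A: In the calculation it is one step, with one saddle point between the reactant end of the path and the two products.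

B: How high is that saddle point?

A: Each number in a solvent rests on single points at the gas-phase geometries, in electronic energy at B3LYP-D3(BJ)/def2-SVP, and is set against the gas phase; the barrier is counted from the minimum at the reactant end of the path; up to 0.5 kcal/mol counts as about the same. The calculation gives this step a barrier of 24.5 kcal/mol in the gas phase.

B: With the conductor-like model, acetonitrile raises the barrier by 3.1 kcal/mol; toluene raises it by 1.7 kcal/mol.

A: With SMD, acetonitrile raises the barrier by 4.2 kcal/mol; toluene raises it by 2.3 kcal/mol.

B: Between the conductor-like model and SMD the barrier differs most for acetonitrile: by 1.1 kcal/mol, SMD's being the higher.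

A: By charge is meant the IAO charge.

B: The labelled atoms are the ring atoms C1, C2, C6, C9 and O4 with the carbonyl oxygens O7 on C2 and O8 on C6, where O4-C6 and C6-C2 break, O4-C1 and C2-C9 rise to double bonds, C6-O8 rises to a triple bond, C9-C1 drops to a single bond, and C2-O7 is drawn double on both sides.

A: At the transition state the labelled atoms bear about as much charge, signs aside, as at the reactant end of the path.

A: Take 100 steps computed alike whose labelled atoms bear about as much charge, signs aside, at the transition state: acetonitrile in the conductor-like model lowers the barrier in 48 of them, leaves it about the same in 35 and raises it in 17; this step is among the 17 with the higher barrier; in SMD acetonitrile raises this step's barrier.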